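`C[N:8]([CH:5]=O)[CH:2]=[O:7]`

Nitrogen N8 carries three groups, a methyl group and two formyl groups, and all the other reacting atoms lie in those two formyl groups: `C[N:8]([CH:5]=O)[CH:2]=[O:7]>>C/[N:8]=[CH:2]/[O:7][CH:5]=O`. The steps of one class all share one pattern of changing bonds between the same elements; in this step a carbon-oxygen bond forms, a carbon-nitrogen bond breaks, a carbon-nitrogen single bond becomes a double bond and a carbon-oxygen double bond becomes a single bond; the members are steps that start from one molecule, taken from two public data sets and computed anew. The sorting looks at the changing bonds and at which of them share an atom, at nothing beyond in the molecule; the members hold up to 10 non-hydrogen atoms. The reactant is an open-chain imide. The formyl carbon C2 holds one hydrogen and a double bond to O7, while the formyl carbon C5 holds one hydrogen and a double bond to an oxygen that carries no label. Both carbons are bonded to N8, so the two carbonyl groups share that nitrogen. O7 and C5 are unbonded in the reactant, standing in different formyl groups and linked only through C2 and N8. The step joins these two atoms: C5-O7 forms as a new bond and N8-C5 breaks, and the formyl group of C5 changes its anchor from N8 to O7. N8-C2 rises to a double bond and C2-O7 drops to a single bond. At the saddle point the reacting atoms C2, O7, C5 and N8 form a ring of four atoms. The product is an open chain in which N8 bears the methyl group and a double bond to C2, and O7 bridges C2 and C5 through two single bonds. Gas phase, electronic energies, barriers from the minimum at the reactant end of the path; the geometries come from B3LYP-D3(BJ)/def2-SVP. This step's barrier is 43.2 kcal/mol at B3LYP/def2-SVP and 44.0 kcal/mol at B3LYP-D3(BJ)/def2-SVP: it moves by +0.8 kcal/mol. For that change the class's median is +0.3 kcal/mol over 122 steps computed alike; eight of ten lie between -0.5 kcal/mol and +1.0 kcal/mol; this step lies inside that span. From B3LYP/def2-SVP to B3LYP-D3(BJ)/def2-SVP the class hardly moves in the median, by +0.3 kcal/mol; a next step of this class computed alike is best given the allowance: 0.8 kcal/mol around its barrier at B3LYP/def2-SVP with the median added, which held for eight of ten or more of the counted steps. Left as it stands, this step's 43.2 kcal/mol at B3LYP/def2-SVP lies 0.8 kcal/mol from its barrier at B3LYP-D3(BJ)/def2-SVP; the sum with the median, 43.5 kcal/mol, is 0.5 kcal/mol off, within the allowance. The 122 steps counted include this step.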